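`[BH3-:9][NH3+:6].Fc1ccc([C:4](C2CC2)=[O:2])cc1>>[BH2:9][NH2:6].Fc1ccc([C@H:4](C2CC2)[OH:2])cc1`

`[BH3-:9][NH3+:6].Fc1ccccc1[C:4](C1CC1)=[O:2]>>[BH2:9][NH2:6].Fc1ccccc1[C@H:4](C1CC1)[OH:2]`

The pair shown is made of two reactions of a single class: each time, from left to right as drawn, a transfer of two hydrogens from an amine borane to a carbonyl group.

The two reactions differ in one group, the fluorophenyl ring on C4: the 4-fluorophenyl member carries its fluorine on the ring carbon opposite the one bonded to C4, the 2-fluorophenyl member on a ring carbon adjacent to that one. On the left-hand side of each stand the amine borane, with a negative formal charge on B9 and a positive one on N6, and a ketone in which C4 bears O2, the fluorophenyl ring and a cyclopropyl ring. On the right-hand side stand a neutral molecule of B9 and N6, each with two hydrogens, and a secondary alcohol. In both members the right-hand side has two bonds that the left-hand side lacks: H6-O2, a new bond that completes the hydroxyl group, and H9-C4, a new bond that makes C4 a stereocentre, drawn in one configuration. H6-N6 and B9-H9 are lost, and C4-O2 drops to a single bond. The changed group sits on C4 on both sides, directly on an atom whose bonds change; the fluorine is three bonds from C4 in the 2-fluorophenyl member and five bonds from C4 in the 4-fluorophenyl member.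

Reaction energies are ranked with their signs, the more negative being the lower, and not ranked at 1.0 kcal/mol or less apart; one definition serves both members: right-hand side less left-hand side, taken between the separate, relaxed molecules of the two sides; reactants and products keep the structures optimised at B3LYP-D3(BJ)/def2-SVP, at whichever level their energy is computed; the four reaction energies are electronic energies, computed for the gas phase. The 4-fluorophenyl member has a reaction energy of -12.7 kcal/mol at B3LYP-D3(BJ)/def2-SVP, the 2-fluorophenyl member one of -15.0 kcal/mol: a difference of 2.3 kcal/mol, and the 2-fluorophenyl member lies lower. The 4-fluorophenyl member's reaction energy at ωB97M-V/def2-TZVP amounts to -15.8 kcal/mol, the 2-fluorophenyl member's to -18.6 kcal/mol, so that the 2-fluorophenyl member lies 2.8 kcal/mol lower. Subtracting the 4-fluorophenyl member's reaction energy from the 2-fluorophenyl member's gives the energy of a formal exchange: the 2-fluorophenyl member's reaction forwards, the 4-fluorophenyl member's backwards. The step from B3LYP-D3(BJ)/def2-SVP to ωB97M-V/def2-TZVP changes the reaction energy of the 4-fluorophenyl member by -3.1 kcal/mol and that of the 2-fluorophenyl member by -3.6 kcal/mol; the difference was -2.3 kcal/mol and becomes -2.8 kcal/mol: a change of 0.5 kcal/mol. In this class, where 275 pairs of 255 reactions are counted, the median shift of a reaction energy is 1.7 kcal/mol in size, the median change of a difference 0.5 kcal/mol; eight in ten differences change by 1.3 kcal/mol or less; a lower member is named at B3LYP-D3(BJ)/def2-SVP in 200 pairs; at ωB97M-V/def2-TZVP that member stays lower in 185, gives way in none, and the call is too close in 15; this pair was itself counted for the class. For one more pair from the class, carry the difference at B3LYP-D3(BJ)/def2-SVP over unchanged; eight times out of ten the difference at ωB97M-V/def2-TZVP lies within 1.3 kcal/mol of that; the lower member stays the lower in 185 of 200 pairs that can be ranked; a difference changes by 0.5 kcal/mol in the median, a reaction energy on its own shifts by 1.7 kcal/mol: at least twice as much; the counts compare one setting with the other and give no verdict on either level. For this pair the rule is off by 0.5 kcal/mol, a miss within the 1.3 kcal/mol that covers eight pairs in ten; and the 2-fluorophenyl member keeps the lower reaction energy from B3LYP-D3(BJ)/def2-SVP to ωB97M-V/def2-TZVP.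

How often such an estimate holds was counted on some computed cases of the class; for further cases it may hold less often.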